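For the step `CC(=O)Oc1cccc([C:2]#[N+:8][S-:3])c1.C[CH:9]=[CH2:5]>>CC(=O)Oc1cccc([C:2]2=[N:8][S:3][C@H:9](C)[CH2:5]2)c1`, what does "the barrier" mean, and which numbers can be quoted for one and the same saddle point?

Two bonds have to be made, C2-C5 and S3-C9, and no link between two atoms is cut. C5-C9 drops to a single bond, and C2-N8, drawn triple on the left, is drawn double on the right. As drawn, N8 carries a formal positive charge and S3 a formal negative one, and the product shows neither charge. C2 holds the aryl ring with its ester group, C9 holds the methyl group, and C5 is the methylene end of the alkene. The product contains a five-membered ring. Its members are C2, N8, S3, C9 and C5. As drawn, from left to right, this step is a 1,3-dipolar cycloaddition of a nitrile sulfide to an alkene.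

Three things are open. How high does the saddle point of this step stand? From which starting point is that height counted? And how does the number move when the level of theory or the medium around the molecules is changed?

Energies are given in electronic energy at ωB97M-V/def2-TZVP//B3LYP-D3(BJ)/def2-SVP in the gas phase, unless something else is named, and a barrier is counted from the separated molecules. The calculation gives this saddle point a barrier of 9.0 kcal/mol in electronic energy above the separated molecules at ωB97M-V/def2-TZVP//B3LYP-D3(BJ)/def2-SVP in the gas phase.

That count begins with the two molecules apart. They can also meet, and the complex they form is a starting point of its own. From this second start, the saddle point carries a barrier of 15.4 kcal/mol in electronic energy above the complex of the two partners at ωB97M-V/def2-TZVP//B3LYP-D3(BJ)/def2-SVP in the gas phase. How far apart do the two starting points lie at the level of the geometries themselves? Counted from the complex of the two partners the barrier in electronic energy at B3LYP-D3(BJ)/def2-SVP in the gas phase is 8.4 kcal/mol higher than counted from the separated molecules. One caution: in a basis of this size each partner borrows the other's basis functions once the two are close, which lowers the complex and the transition state by a few kcal/mol against the separated molecules (basis-set superposition).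

The next question concerns the level of theory. The geometries stay as they are, and the energy of each structure is taken anew. With the saddle point and the minima on both sides kept as optimised at B3LYP-D3(BJ)/def2-SVP, the barrier in electronic energy above the separated molecules in the gas phase comes to 4.3 kcal/mol at B3LYP-D3(BJ)/def2-SVP, 5.7 kcal/mol at PBE0-D3(BJ)/def2-TZVP, 9.7 kcal/mol at ωB97X-D/6-311+G(d,p) and 9.0 kcal/mol at ωB97M-V/def2-TZVP. Two of these values also come as shifts against the level of the geometries. Set against B3LYP-D3(BJ)/def2-SVP, PBE0-D3(BJ)/def2-TZVP//B3LYP-D3(BJ)/def2-SVP raises the barrier, counted from the separated molecules, by 1.4 kcal/mol, both in electronic energy in the gas phase. Set against B3LYP-D3(BJ)/def2-SVP, ωB97X-D/6-311+G(d,p)//B3LYP-D3(BJ)/def2-SVP raises the barrier, counted from the separated molecules, by 5.4 kcal/mol, both in electronic energy in the gas phase.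

The medium is the last thing varied: the molecules are set in a continuum, with two continuum models for each of two solvents. For one solvent, going from the gas phase to a conductor-like polarizable continuum model of toluene at B3LYP-D3(BJ)/def2-SVP, in electronic energy, raises the barrier, counted from the separated molecules, by 1.2 kcal/mol, and going from the gas phase to the SMD (solvation model based on density) continuum model of toluene at B3LYP-D3(BJ)/def2-SVP, in electronic energy, raises the barrier, counted from the separated molecules, by 1.9 kcal/mol. For the other, going from the gas phase to a conductor-like polarizable continuum model of acetonitrile at B3LYP-D3(BJ)/def2-SVP, in electronic energy, raises the barrier, counted from the separated molecules, by 2.3 kcal/mol, and going from the gas phase to the SMD (solvation model based on density) continuum model of acetonitrile at B3LYP-D3(BJ)/def2-SVP, in electronic energy, raises the barrier, counted from the separated molecules, by 2.5 kcal/mol.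

Where does the step lead? The ring closure has a reaction energy of -37.8 kcal/mol in electronic energy between the minima at the two ends of the path at B3LYP-D3(BJ)/def2-SVP in the gas phase. The same path has a reaction energy of -46.5 kcal/mol in electronic energy between the minima at the two ends of the path at ωB97M-V/def2-TZVP//B3LYP-D3(BJ)/def2-SVP in the gas phase.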